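Let us start with what hangs on the ring of `C[N:6]1[C:4](=[O:9])[C:8](=[O:3])[C:10](C=O)=[C:2]1C(F)(F)F`: N6 carries a methyl group, C10 carries an aldehyde group, and C2 next to it carries the trifluoromethyl group. C4 carries O9 and C8 carries O3, so two carbonyl carbons stand side by side. The ring has five atoms. C4 is the ring atom between N6 and C8. Written out, the step is `C[N:6]1[C:4](=[O:9])[C:8](=[O:3])[C:10](C=O)=[C:2]1C(F)(F)F>>C/[N:6]=[C:2](\C(F)(F)F)[C:10](C=O)=[C:8]=[O:3].[C-:4]#[O+:9]`. The step drawn here, read from left to right, is a loss of carbon monoxide from a pyrrole-2,3-dione to an imidoylketene. On the right-hand side C4 and O9 stand alone as `[C-:4]#[O+:9]`, and the open chain `C/[N:6]=[C:2](/[C:10](=[C:8]=[O:3])C=O)C(F)(F)F` runs from N6 through C2 and C10 to C8. Two bonds break, N6-C4 and C4-C8. In the drawing N6-C2 rises to a double bond, C10-C2 drops to a single bond, C8-C10 rises to a double bond and C4-O9 rises to a triple bond.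

What should we look for on the way? The forecaster reasoned that a bond between two carbonyl carbons would be weak. It expected C4-C8 to stretch first, letting C8 relax toward the ketene geometry. The forecaster thought that N6-C4 would resist as an amide-type bond reinforced by the nitrogen lone pair. It expected N6-C4 to let go only after C4-C8 had largely gone, once the nitrogen could turn its lone pair toward C2. Such a path should run through its single transition state in two recognisable stages. The forecaster reasoned that the work would be mostly bond breaking with little bond formation, so the transition state should lie late. The forecaster thought that the trifluoromethyl group and the aldehyde group would loosen the ring, and that the products would be well stabilised. It guessed a barrier from that reasoning.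

Now we walk the path. What follows is electronic energy at B3LYP-D3(BJ)/def2-SVP in the gas phase wherever nothing else is named, with each barrier counted from the minimum at the reactant end of the path. Bond orders are Wiberg bond orders in the IAO basis. We watch N6-C4 and C4-C8, the two bonds at C4. In the calculation, 1% into the stretch of the path in which the bonds change, the electronic energy at B3LYP-D3(BJ)/def2-SVP in the gas phase stands at 10.1 kcal/mol above the minimum at the reactant end of the path; N6-C4 is 1.45 Å long (bond order 1.02), C4-C8 is 1.65 Å long (0.82). Now the same pair, N6-C4 and C4-C8, once more. On the computed path, 49% into that stretch the energy stands at 42.3 kcal/mol; N6-C4 is 2.07 Å long (bond order 0.33), C4-C8 is 2.09 Å long (0.37). At 49% of that stretch the path is not yet at its end: the energy there lies 9.1 kcal/mol above the minimum at the product end of the path. Overall, we have a 33.2 kcal/mol reaction energy in electronic energy between the minima at the two ends of the path at B3LYP-D3(BJ)/def2-SVP in the gas phase.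

Where does the transition state lie? The transition state lies at 56% of the stretch of the path in which the bonds change. The blind forecast that the transition state would be late holds: judged by how far the bond changes have come at the transition state, 72% on average (under 40% early, over 60% late), the transition state is late; the per cent of the stretch says where it lies on the way, which is another measure.

Do N6-C4 and C4-C8 change one after the other? The blind forecast that C4-C8 would change before N6-C4 along the path has the numbers leaning against it: the changes between the two points above put N6-C4 ahead, though not by enough on every measure for a firm call. Next, the shape of the path. The forecast that the path would run in two stages does not hold: the path has a single stage.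

How high is the barrier? We have a 39.0 kcal/mol barrier in electronic energy above the minimum at the reactant end of the path at ωB97M-V/def2-TZVP//B3LYP-D3(BJ)/def2-SVP in the gas phase. Beside it stands a 42.6 kcal/mol barrier in electronic energy above the minimum at the reactant end of the path at B3LYP-D3(BJ)/def2-SVP in the gas phase. The blind forecast of 36.0 kcal/mol for the barrier in electronic energy above the minimum at the reactant end of the path at B3LYP-D3(BJ)/def2-SVP in the gas phase lies 6.6 kcal/mol under the calculated value. With the geometries unchanged, a better level, ωB97M-V/def2-TZVP, gives this step a reaction energy of +22.6 kcal/mol.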